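`c1(ccc[c:2](n1)[Cl:9])/C=C/S(c1ccc(OC)cc1)(=O)=O.n1ccc[n-:3]1`

The forecaster thought of C2 on seeing this: `c1(ccc[c:2](n1)[Cl:9])/C=C/S(c1ccc(OC)cc1)(=O)=O.n1ccc[n-:3]1>>c1c(S(=O)(=O)/C=C/c2n[c:2](-[n:3]3cccn3)ccc2)ccc(c1)OC.[Cl-:9]`.

As drawn, the step is an attack of an anion at an aromatic carbon that bears a halogen.

I note what the drawing gives me. C2 bears Cl9 in the substrate. N3 bears the negative charge of the pyrazolide. C2-N3 forms and C2-Cl9 breaks.

The forecaster reasoned that C2 should be well suited to attack because the ring nitrogen next to it could take up the negative charge. It thought the arylsulfonyl vinyl group should add further activation. The forecaster argued that this group would withdraw electrons through the alkene and, mistakenly, that it would spread the charge over a wide region; the group is meta to C2 and cannot take up that charge by resonance.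

I turn to the two lengths at the saddle point. The forecaster reasoned that chloride would leave easily. It expected the carbon-chlorine bond to be stretched beyond its normal length for that reason. The forecaster expected C2-N3 to stand longer than its final length, since the attacking anion would be stabilised and the ring would have a cost to pay.

Now the height. The forecaster reasoned that the anion would have to give up its binding to the substrate and its own delocalization. It thought the ring would pay a cost too. It judged that the activated ring should keep the total cost down.

I write those expectations down and go to the calculation.

The neural network potential OrbMol v2 provided the energies and coordinates.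

Barriers count from the complex of the two partners, in gas-phase free energy (298 K, 1 atm, low modes treated after Grimme), if nothing else is said.

The height comes now. The climb comes out as a barrier of 23.2 kcal/mol. The blind guess of 14.0 kcal/mol for the barrier proved 9.2 kcal/mol too low. The barrier belongs to a single starting conformer.

For the step as a whole I write down a -25.4 kcal/mol reaction energy between the path's two minima, with the products together as one complex.

Now I need the meaning of my bond numbers. Wiberg bond orders and charges were taken from GFN2-xTB.

I take the new bond next. The product gives me my reference, with a C2-N3 length of 1.41 Å at the path's end. The saddle point shows C2-N3 of length 1.98 Å in the transition structure. The guess of 1.88 Å for C2-N3 ended up 0.10 Å too short. That same picture gives a C2-N3 bond order of 0.38.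

Then I ask about the chlorine. At the transition state I note a C2-Cl9 bond order of 0.90. The reactant has C2-Cl9 at 1.76 Å at the reactant end. The saddle point has C2-Cl9 of length 1.79 Å at the transition state. The guess of 2.08 Å for C2-Cl9 was 0.29 Å too long. The potential approximates ωB97M-V/def2-TZVPD. The energy of the saddle point was lowered by three tenths of a kcal/mol, a correction fitted to DFT on like steps.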